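`C[C:9](=O)[O:3]/[CH:6]=[C:4](/[N+](=O)[O-])[C:8](C)=[O:1]`

Start with the two bonds that have to change outright: O1-C9 has to be made and O3-C9 has to be broken, and you can read both off the reaction `C[C:9](=O)[O:3]/[CH:6]=[C:4](/[N+](=O)[O-])[C:8](C)=[O:1]>>C[C:9](=O)[O:1]/[C:8](C)=[C:4](/[N+](=O)[O-])[CH:6]=[O:3]`. The step drawn here, read from left to right, is a 1,5-shift of an acyl group between the two oxygens of an enol ester of a 1,3-dicarbonyl compound.

What is the reactant? Take the chain of atoms O3, C6, C4, C8, O1. O3 is the ester oxygen: it is joined to C6 on one side and to C9 on the other. C9 is the carbonyl carbon of an acetyl group, so it carries a methyl group and a doubly bonded oxygen of its own. C6 bears a single hydrogen and stands in a double bond to C4. C4 carries the nitro group, with its formal charges of plus on nitrogen and minus on one oxygen, and it is joined to C8. C8 is a ketone carbon: it bears a methyl group and is doubly bonded to O1.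

Where does the acetyl group go? O1 is the oxygen that receives it, and O3 is the oxygen that gives it up. C9 is the one carbon that changes partner; its methyl group and its carbonyl oxygen stay with it. What happens to the chain between the two oxygens? Its double bonds trade places. C4-C6 drops to a single bond and C8-C4 rises to a double bond. O1-C8 drops to a single bond and C6-O3 rises to a double bond.

And what is new in the product? O1 now carries the acetyl group and is the ester oxygen, C8 bears that oxygen and its methyl group in a double bond to C4, and C6 with its hydrogen is an aldehyde carbon.

Both barriers count from the reactant at its lowest located minimum, at B3LYP-D3(BJ)/def2-SVP, with geometries and harmonic frequencies of that level, as an ideal gas at 298.15 K and 1 atm; in this class one molecule passes through the saddle point. Added here are the changes in zero-point energy and thermal enthalpy and the entropy term, which is minus the temperature times the change in entropy. The barrier goes from 10.0 kcal/mol in electronic energy to 11.6 kcal/mol in free energy: by +1.6 kcal/mol. The entropy term alone comes to +2.6 kcal/mol: a single molecule keeps its translation and nearly all its rotation on the way to the saddle point. In the 213 reactions counted for this class the median correction is +0.7 kcal/mol, four in five from -0.2 kcal/mol to +1.6 kcal/mol; here it lies at the upper end of that range. A margin of 0.9 kcal/mol around the electronic barrier plus 0.7 kcal/mol took in at least four in five of these reactions: keep it for a further reaction. Here: 10.7 kcal/mol by the sum, 11.6 kcal/mol by the calculation: 0.9 kcal/mol apart, inside the margin.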